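I start from the step as drawn: `Fc1cc(F)cc([C@H:7]2[CH:3]=[CH:6][O:2]2)c1>>Fc1cc(F)cc(/[CH:7]=[CH:3]/[CH:6]=[O:2])c1`. O2-C7 breaks. C6-C3 drops to a single bond. O2-C6 rises to a double bond. C3-C7 rises to a double bond. I have named all of them, and each one belongs to the ring of the reactant. The reactant holds a four-membered ring with one oxygen atom in it. The product is an open chain that ends in an aldehyde group. The aryl ring with its two fluorine atoms stays on C7 on both sides of the arrow.

As drawn, from left to right, this step is a four-electron ring opening of a 2H-oxete.

Now I need a height for the saddle point between these two structures, and one saddle point can be quoted as several numbers. From which point do I count? Which level do I use, and what happens to the number when I change it? What happens when the molecule leaves the vacuum for a continuum? I take these questions one at a time.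

I fix the convention now: unless something else is named, an energy here is an electronic energy at ωB97M-V/def2-TZVP on geometries from B3LYP-D3(BJ)/def2-SVP in the gas phase, and a barrier is counted from the reactant at its lowest located minimum. I commit to a barrier in electronic energy above the reactant at its lowest located minimum at ωB97M-V/def2-TZVP//B3LYP-D3(BJ)/def2-SVP in the gas phase that comes to 22.2 kcal/mol as my working number.

Next comes the starting point. One molecule goes in, so this step has one reactant and no pair of partners to separate. The path has a minimum at its reactant end, and that minimum is a starting point of its own. Counting from that end, I write down a barrier in electronic energy above the minimum at the reactant end of the path at ωB97M-V/def2-TZVP//B3LYP-D3(BJ)/def2-SVP in the gas phase that comes to 22.2 kcal/mol.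

Now I keep the geometries and change the level. The barrier in electronic energy above the reactant at its lowest located minimum in the gas phase, always with the saddle point and the minima on both sides as optimised at B3LYP-D3(BJ)/def2-SVP, comes to 17.9 kcal/mol at B3LYP-D3(BJ)/def2-SVP, 16.8 kcal/mol at B3LYP-D3(BJ)/6-31G(d), 23.8 kcal/mol at ωB97X-D/def2-SVP, 21.8 kcal/mol at ωB97X-D/def2-TZVP and 22.2 kcal/mol at ωB97M-V/def2-TZVP.

I go through the shifts against the level of the geometry, one at a time. I keep the functional and change the basis set: in electronic energy in the gas phase, the change from B3LYP-D3(BJ)/def2-SVP to B3LYP-D3(BJ)/6-31G(d)//B3LYP-D3(BJ)/def2-SVP lowers the barrier, counted from the reactant at its lowest located minimum, by 1.2 kcal/mol. I change the functional: in electronic energy in the gas phase, the change from B3LYP-D3(BJ)/def2-SVP to ωB97X-D/def2-SVP//B3LYP-D3(BJ)/def2-SVP raises the barrier, counted from the reactant at its lowest located minimum, by 5.9 kcal/mol. I keep that new functional and change the basis set: in electronic energy in the gas phase, the change from B3LYP-D3(BJ)/def2-SVP to ωB97X-D/def2-TZVP//B3LYP-D3(BJ)/def2-SVP raises the barrier, counted from the reactant at its lowest located minimum, by 3.8 kcal/mol.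

The surrounding medium is my last variable. I take one continuum: going from the gas phase to a conductor-like polarizable continuum model of acetonitrile at B3LYP-D3(BJ)/def2-SVP, in electronic energy, lowers the barrier, counted from the reactant at its lowest located minimum, by 1.4 kcal/mol. I take a second continuum: going from the gas phase to a conductor-like polarizable continuum model of toluene at B3LYP-D3(BJ)/def2-SVP, in electronic energy, moves the barrier, counted from the reactant at its lowest located minimum, by 0.7 kcal/mol, which counts as about the same. I keep that second continuum and change the model: going from the gas phase to the SMD (solvation model based on density) continuum model of toluene at B3LYP-D3(BJ)/def2-SVP, in electronic energy, moves the barrier, counted from the reactant at its lowest located minimum, by 0.5 kcal/mol, which counts as about the same.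

That leaves the far side of the saddle point, where the ring is open and the chain stands complete. The step has a reaction energy in electronic energy between the minima at the two ends of the path at ωB97M-V/def2-TZVP//B3LYP-D3(BJ)/def2-SVP in the gas phase that comes to -26.4 kcal/mol. I also note a reaction energy in electronic energy between the minima at the two ends of the path at B3LYP-D3(BJ)/def2-SVP in the gas phase that comes to -32.4 kcal/mol.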